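`C[BH-:4](C)[N+:2](c1ccccc1F)=[CH2:8]`

The bond to be made is H4-C8 and the bond to be broken is B4-H4, in this reaction as drawn: `C[BH-:4](C)[N+:2](c1ccccc1F)=[CH2:8]>>C[B:4](C)[N:2](c1ccccc1F)[CH3:8]`. As drawn, from left to right, this step is a hydride shift from boron to carbon in the Lewis adduct of a borane and an imine. The step starts from the Lewis adduct of the borane and the imine, and the B-N bond stays; the saddle point and the path are computed here for that adduct alone, in the gas phase.

What is the starting molecule? It is `C[BH-:4](C)[N+:2](c1ccccc1F)=[CH2:8]`, with a formal negative charge on B4 and a formal positive charge on N2.

What sits at the boron? B4 bears two methyl groups and H4, and its fourth bond goes to N2.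

What sits at the nitrogen? N2 bears B4, a benzene ring and a double bond to C8. C8 is a methylene end with two hydrogens of its own. The ring carries fluorine on the carbon next to the one bonded to N2.

What stands on the other side of the arrow? The product is `C[B:4](C)[N:2](c1ccccc1F)[CH3:8]`, with no formal charge on any atom. B4 has three bonds, to two methyl carbons and to N2. C8 has three hydrogens, the former H4 among them, and is a methyl group on N2. C8-N2 drops to a single bond.

A solvent model enters by single points alone, on the geometries optimised in the gas phase; all barriers rest on electronic energies from B3LYP-D3(BJ)/def2-SVP; a barrier is counted from the reactant at its lowest located minimum. For this step a barrier of 24.1 kcal/mol in the gas phase stands beside one of 26.5 kcal/mol in a conductor-like polarizable continuum model of acetonitrile: a change of +2.4 kcal/mol. Taking the 108 counted steps of the class together, the same change of medium shifts the barrier by +2.7 kcal/mol in the median, and by +1.9 kcal/mol to +3.3 kcal/mol in eight of ten; this step, itself counted, lies within that span. With a further step of the class in view, the barrier in the gas phase plus 2.7 kcal/mol serves as the estimate of the one in the conductor-like model of acetonitrile; that estimate has a margin of 0.8 kcal/mol, the span's greatest distance from the median; what the margin covers is the shift's spread among the counted steps, not a model's error. With this step's own numbers the rule reads 24.1 kcal/mol plus 2.7 kcal/mol, or 26.8 kcal/mol; the barrier computed in the conductor-like model of acetonitrile is 26.5 kcal/mol, so that 0.3 kcal/mol lies between the two, inside the margin; without the 2.7 kcal/mol of the rule the gap is 2.4 kcal/mol.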